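What could the forecaster see, and what was hidden from it? It saw the two drawn structures, the list of bonds that change, and the method; it saw no calculated number. The reactant `C[CH:1]1[C:7](N)=[C:8]1[NH2:4]` is a ring of three carbons: C1 bears a methyl group, C7 and C8 each bear an amino group, and the amino nitrogen on C8 is N4. In the product `C/[CH:1]=[C:7](/N)[C-:8]=[NH2+:4]` the ring is gone. C1-C8 breaks, and C8 is left with only two neighbours, C7 and N4, drawn with a negative formal charge beside a positive one on N4.

From this the forecaster reasoned that the lone pair of N4 feeds into the empty orbital on C8. It reasoned that this push should bring the barrier down. The opening of the small ring was expected to help in the same direction. The forecaster thought that the barrier would still stay noticeable because the two-coordinate carbon would be only partly stabilised. It expected C1-C8 at the saddle point to be stretched beyond a single bond, with the donation from N4 already started. The forecaster judged that the donor would offset the cost of making the product, and it therefore expected a transition state midway along the path.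

What has to be known about the geometry? The starting ring has a C1-C8 distance of 1.50 Å at the reactant end of the path, and the optimised saddle point, a ring of three reacting atoms with a single imaginary frequency of 506i cm-1, has a C1-C8 distance of 1.96 Å at the transition state. On that stretched bond: the forecast of 2.05 Å for C1-C8 is 0.09 Å longer than the calculated value and counts as a hit.

How far has the bonding itself moved? A convention is needed here: bond orders are Wiberg bond orders in the IAO basis and charges are IAO charges, at B3LYP-D3(BJ)/def2-SVP. The saddle point shows C1-C8 with a bond order of 0.59 at the transition state and C8-N4 with a bond order of 1.31. Beside them stand C7-C8 with a bond order of 1.62 and C1-C7 with a bond order of 1.10. For the breaking bond, C1-C8 has covered 42% of the way to its product bond order, and along the path the bonds change in one stage. The blind forecast that the transition state would be central holds: the transition state is central.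

Where does the charge go? The calculation assigns C8 with a charge of 0.02 e at the reactant end of the path and C8 with a charge of -0.07 e at the transition state. The methyl-bearing carbon is C1 with a charge of -0.10 e at the reactant end of the path and C1 with a charge of -0.22 e at the transition state.

How high is the climb, and where does the path end? For the energies, unless something else is named, an energy here is an electronic energy at M06-2X/def2-TZVP on geometries from B3LYP-D3(BJ)/def2-SVP in the gas phase, and a barrier is counted from the minimum at the reactant end of the path. Between the end points the calculation finds a reaction energy in electronic energy between the minima at the two ends of the path at M06-2X/def2-TZVP//B3LYP-D3(BJ)/def2-SVP in the gas phase that comes to 4.1 kcal/mol. The ring opening has a barrier in electronic energy above the minimum at the reactant end of the path at M06-2X/def2-TZVP//B3LYP-D3(BJ)/def2-SVP in the gas phase that comes to 31.1 kcal/mol. As to this height, the blind forecast of 24.0 kcal/mol for the barrier in electronic energy above the minimum at the reactant end of the path at M06-2X/def2-TZVP//B3LYP-D3(BJ)/def2-SVP in the gas phase lies 7.1 kcal/mol under the calculated value.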